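The step `CCO[C:1]1=[CH:6][C:8](=O)[CH2:4]1>>CCO[C:1]([CH:6]=[C:8]=O)=[CH2:4]` asks for one bond to be broken, C8-C4, and for none to be made. C8 is the carbonyl carbon of the reactant and C4 its methylene carbon, and the two are neighbours in a four-membered ring of carbons whose other members are C6 and C1. In that ring C1 bears the ethoxy group and is double-bonded to C6, which carries one hydrogen. Cutting C8-C4 leaves an open chain, and the drawing of the product moves the double bonds along it: C8-C6 rises to a double bond, C1-C4 rises to a double bond, and C6-C1 drops to a single bond. The carbonyl oxygen stays on C8, which then bears two double bonds, one to that oxygen and one to C6. The ethoxy group stays on C1, and C4 becomes the methylene end of the chain. The drawing alters no bond within the ethoxy group.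

The step drawn here, read from left to right, is an electrocyclic ring opening of a cyclobutenone to a vinylketene.

Two conventions apply to the numbers that come next. Unless the sentence names something else, read every energy as electronic energy at B3LYP-D3(BJ)/def2-SVP in the gas phase and every barrier as measured from the minimum at the reactant end of the path. For the bonds, bond orders are Wiberg bond orders in the IAO basis.

The bond that breaks, C8-C4, is the one to carry along the path, and C8 and C4 are the pair of atoms to watch. 24% of the way along the stretch of the path in which the bonds change, the electronic energy at B3LYP-D3(BJ)/def2-SVP in the gas phase lies 14.9 kcal/mol above the minimum at the reactant end of the path; C8-C4 measures 1.86 Å (bond order 0.73).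

The crest of the path comes next. How high does it stand over the four-membered ring? The ring opening of `CCOC1=CC(=O)C1` has a barrier that comes to 23.5 kcal/mol above the minimum at the reactant end of the path, in electronic energy at B3LYP-D3(BJ)/def2-SVP in the gas phase. Beside that value stands a barrier that comes to 26.5 kcal/mol above the minimum at the reactant end of the path, in electronic energy at ωB97M-V/def2-TZVP//B3LYP-D3(BJ)/def2-SVP in the gas phase.

Where does the transition state lie on the stretch in which the bonds around C8, C4, C6 and C1 change? The transition state is reached at 56% of the stretch of the path in which the bonds change. How is that transition state to be graded by the bond change itself? Judged by how far the bond change has come at the transition state, 58% (under 40% early, over 60% late), the transition state is central; the per cent of the stretch says where it lies on the way, which is another measure. Where on the stretch does C8-C4 reach the midpoint of its change? C8-C4 is half changed at 50% of the stretch of the path in which the bonds change. Along the path the bonds change in one stage.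

The remaining look goes to C8 and C4 on the descent from the crest. 76% of the way along the stretch of the path in which the bonds change, the electronic energy at B3LYP-D3(BJ)/def2-SVP in the gas phase lies 20.2 kcal/mol above the minimum at the reactant end of the path; C8-C4 measures 2.33 Å (bond order 0.21). From the point at 76% of that stretch the energy has 13.5 kcal/mol yet to fall to the minimum at the product end of the path. The step carries a 6.7 kcal/mol reaction energy between the minima at the two ends of the path, in electronic energy at B3LYP-D3(BJ)/def2-SVP in the gas phase.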